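`COc1ccccc1[C:2]1=[CH:5][CH:1]=[CH:8][CH2:6][S:9]1>>COc1ccccc1[C:2](/[CH:5]=[CH:1]\[CH:8]=[CH2:6])=[S:9]`

`COC(=O)[C:2]1=[CH:5][CH:1]=[CH:8][CH2:6][S:9]1>>COC(=O)[C:2](/[CH:5]=[CH:1]\[CH:8]=[CH2:6])=[S:9]`

Each of the two reactions drawn here, read from left to right, is a six-electron ring opening of a 2H-thiopyran, in which the bond from sulfur to the saturated ring carbon breaks, to an open-chain thiocarbonyl compound with a cis middle double bond.

Same in both: the ring, and everything that happens to it. Each reactant is a six-membered ring of one sulfur and five carbons, with two double bonds in it. Going round from sulfur, the ring atoms are S9, C2, C5, C1, C8 and C6. C5-C2 and C8-C1 are drawn double, and C6 is the saturated methylene carbon, bonded to S9 and C8. S9-C6 breaks, and no bond forms anew. S9-C2 rises to a double bond, as do C1-C5 and C6-C8, while C5-C2 and C8-C1 each drop to a single bond. The one thing changed is the group on C2, the ring carbon bonded to S9 and C5. In the 2-methoxyphenyl member that group is a benzene ring joined through one of its carbons, with a methoxy group on the neighbouring ring carbon. In the methoxycarbonyl member it is an ester group joined through its carbonyl carbon. Relative to S9-C6, the bond that breaks, the group stands one atom out, on the carbon attached to S9. Each product is an open chain: a thiocarbonyl carbon C2 carrying the group, then the cis double bond between C5 and C1, then C8 and a terminal methylene at C6.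

A barrier means, for both members, the height above the reactant at its lowest located minimum; at 1.0 kcal/mol or less a gap counts as too close to call; no structure is optimised anew for either level: the geometries are those of B3LYP-D3(BJ)/def2-SVP; all barriers here are electronic energies in the gas phase. At M06-2X/def2-TZVP one finds a barrier of 32.5 kcal/mol for the 2-methoxyphenyl member and of 34.7 kcal/mol for the methoxycarbonyl member; the 2-methoxyphenyl member's is the lower by 2.2 kcal/mol. For the 2-methoxyphenyl member the barrier at ωB97M-V/def2-TZVP is 33.1 kcal/mol, for the methoxycarbonyl member it is 35.8 kcal/mol; the 2-methoxyphenyl member's is the lower by 2.7 kcal/mol. The barriers move by +0.6 kcal/mol for the 2-methoxyphenyl member and by +1.1 kcal/mol for the methoxycarbonyl member between M06-2X/def2-TZVP and ωB97M-V/def2-TZVP; taken as the methoxycarbonyl member's barrier less the 2-methoxyphenyl member's, the gap is +2.2 kcal/mol at M06-2X/def2-TZVP and +2.7 kcal/mol at ωB97M-V/def2-TZVP, a move of 0.5 kcal/mol. For the 263 pairs counted in this class, which 242 reactions make up, the same change of level moves a barrier by 1.2 kcal/mol in the median and a pair's gap by 0.2 kcal/mol, sizes without sign; eight of ten gaps move by 0.4 kcal/mol or less; among the 154 pairs with a called gap at M06-2X/def2-TZVP the order is the same at ωB97M-V/def2-TZVP for 148, the other way round for none and too close to call for 6; this pair is one of those counted. Should a further pair of this class come up, the gap at M06-2X/def2-TZVP carries over to ωB97M-V/def2-TZVP as it is, within 0.4 kcal/mol in eight cases of ten; the barriers themselves move at least twice as far: 1.2 kcal/mol in the median against 0.2 kcal/mol; these numbers are on the change of level alone, not on how true either level is. With 0.5 kcal/mol, the move of this pair's gap lies beyond the allowance of 0.4 kcal/mol; the 2-methoxyphenyl member has the lower barrier at M06-2X/def2-TZVP and at ωB97M-V/def2-TZVP alike: the order holds.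

How often such an estimate holds was counted on some computed cases of the class; for further cases it may hold less often.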